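The forecaster had before it the drawn structures and the list of bonds that change, and nothing else: no geometry of the saddle point, no bond order, no charge and no energy. The reactants are `C=O`, labelled `[O:1]=[CH2:6]`, and `[H]/N=C(\C)N(C)O`, labelled `CN(O)/[C:7](=[N:8]/[H])[CH3:9]`. The products are `CN(O)[C:7]#[N:8]` and `[CH3:9][CH2:6][OH:1]`. Read off the drawings, C6-C9 forms and O1-H8 forms, while C9-C7 breaks and H8-N8 breaks. The methyl carbon C9 is bonded to C7 in the reactant and to C6 in the product. The hydrogen H8 is bonded to N8 in the reactant and to O1 in the product. The reacting atoms O1, C6, C9, C7, N8 and H8 form a ring of six atoms at the transition state.

The forecaster reasoned that the group handed over is a saturated methyl carbon with no pi system of its own. It reasoned that C9 would therefore have to be bound to C7 and to C6 at once, in an arrangement resembling five-coordinate carbon. Breaking an unactivated carbon-carbon single bond in this manner was expected to be costly, and the barrier was expected to be very high. The forecaster thought that the nitrogen bearing the hydroxy group would stabilise the reactant and the developing product alike, so that its net effect on the barrier should be small. For the geometry, the forecaster pictured the methyl carbon roughly equidistant from C7 and C6, and its value for C6-C9 was guessed from that. The transfer of H8 was expected to be the easy component. The forecaster argued that O1 would become alkoxide-like as C6 receives the methyl group and would pull on H8. It reasoned, however, that the motion of the heavy methyl carbon should dominate, so that H8 would still be closer to N8. The forecaster judged the balance of bonds lost and gained to be close to even, and it concluded from this and from the shared methyl group that the transition state would be central.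

The saddle point and the energies are the RGD1 data set's: electronic energies at B3LYP-D3/TZVP in the gas phase, each side as the set optimised it, each molecule on its own. The set assigned the saddle point to this reaction with a trained classifier and reports no path followed from it at a DFT level. Bond orders (Wiberg, IAO basis) and IAO charges are ours, at B3LYP-D3(BJ)/def2-SVP on the set's geometries.

The geometry comes before the energies. For the new carbon-carbon contact the optimised saddle point has C6-C9 at 2.11 Å at the transition state, and the forecast of 2.10 Å for C6-C9 came out 0.01 Å too short, which counts as a hit. The carbon-carbon bond on the other side of C9 appears there as C9-C7 at 2.19 Å. The hydrogen is found with H8-N8 at 1.22 Å. On that distance, the forecast of 1.20 Å for H8-N8 came out 0.02 Å too short, which counts as a hit. Its other contact is O1-H8 at 1.24 Å.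

The bond orders describe the same picture in another currency. Among the two forming bonds, the bond order of O1-H8 at the transition state, 0.38, is smaller than that of C6-C9, 0.48. Among the two breaking bonds, the bond order of H8-N8 at the transition state, 0.50, is larger than that of C9-C7, 0.36. The two bonds that only change their order show a C7-N8 bond order of 2.27 at the transition state and a C6-O1 bond order of 1.42. Expressed as shares of the change between reactant and product, C6-C9 stands at 47% of its change in bond order, and C9-C7 stands at 64% of its change in bond order. For the two bonds at C9, C9-C7 is further along than C6-C9 at the transition state. For the bonds to hydrogen, H8-N8 stands at 46% of its change in bond order at the transition state, and O1-H8 stands at 43% of its change in bond order. On average the four forming and breaking bonds stand at 50% of their change in bond order, and the calculation assigns a synchronicity of 0.91 at the transition state. As to where the saddle point lies between the two sides, the blind forecast that the transition state would be central holds: the transition state is central.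

The energies remain. The two sides differ by a reaction energy of 4.8 kcal/mol. The back reaction faces a reverse barrier of 72.1 kcal/mol above the separate products. In the forward direction the data set has a 76.9 kcal/mol barrier above the separate reactants; the blind forecast of 85.0 kcal/mol for the barrier came out 8.1 kcal/mol too high.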